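One new bond has to be made in `C/[CH:5]=[CH:8]/[CH-:2][N+:1](CC#N)=[CH2:4]>>C[C@@H:5]1[CH2:4][N:1](CC#N)[CH:2]=[CH:8]1`: C4-C5 forms, and the drawing shows no bond breaking. Other bonds are redrawn around it: N1-C4 drops to a single bond, C8-C5 drops to a single bond, and C2-C8 rises to a double bond. The left side carries formal charges, a positive nitrogen N1 beside a negative carbon C2, with the methylene end C4 on that nitrogen and a methyl group on the terminal vinyl carbon C5. C4 and C5 stand at the two ends of the chain C4, N1, C2, C8, C5, so joining them closes a ring. The product is a neutral five-membered ring containing one nitrogen, which keeps the cyanomethyl group and has one carbon-carbon double bond. The step drawn here, read from left to right, is a 1,5-electrocyclisation of a C-vinyl azomethine ylide.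

How high does the saddle point between these two structures lie? How far does that figure move when one kind of energy replaces another, and from which point is it counted? The level is ωB97M-V/def2-TZVP//B3LYP-D3(BJ)/def2-SVP in the gas phase, the energies are given in electronic energy and a barrier is counted from the reactant at its lowest located minimum, unless something else is named. In the calculation, this ring closure faces a barrier of 8.2 kcal/mol in electronic energy above the reactant at its lowest located minimum at ωB97M-V/def2-TZVP//B3LYP-D3(BJ)/def2-SVP in the gas phase.

The first correction to the bare electronic energy is the zero-point energy, and with it the step faces a barrier of 8.3 kcal/mol in electronic energy with zero-point energy above the reactant at its lowest located minimum at ωB97M-V/def2-TZVP//B3LYP-D3(BJ)/def2-SVP in the gas phase. Seen as a shift, the barrier, counted from the reactant at its lowest located minimum, moves by 0.1 kcal/mol when electronic energy with zero-point energy takes the place of electronic energy at B3LYP-D3(BJ)/def2-SVP in the gas phase: the two values count as about the same. Thermal terms come next, and enthalpy puts the step at a barrier of 7.6 kcal/mol in enthalpy above the reactant at its lowest located minimum at ωB97M-V/def2-TZVP//B3LYP-D3(BJ)/def2-SVP in the gas phase. Seen as a shift, the barrier, counted from the reactant at its lowest located minimum, moves by 0.6 kcal/mol when enthalpy takes the place of electronic energy at B3LYP-D3(BJ)/def2-SVP in the gas phase: the two values count as about the same. Passing to free energy, the ring closure has a barrier of 9.2 kcal/mol in free energy (harmonic, 1 atm) above the reactant at its lowest located minimum at ωB97M-V/def2-TZVP//B3LYP-D3(BJ)/def2-SVP in the gas phase. Seen as a shift, the barrier, counted from the reactant at its lowest located minimum, moves by 1.0 kcal/mol when free energy (harmonic, 1 atm) takes the place of electronic energy at B3LYP-D3(BJ)/def2-SVP in the gas phase: the two values count as about the same. Changing the standard state gives a barrier of 9.2 kcal/mol in free energy (harmonic, 1 M) above the reactant at its lowest located minimum at ωB97M-V/def2-TZVP//B3LYP-D3(BJ)/def2-SVP in the gas phase.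

In the treatment of low modes after Grimme, each vibration's entropy lies between that of a harmonic oscillator and that of a free rotor, the softer the vibration the closer to the rotor, while zero-point energy and enthalpy stay harmonic. With this treatment the step has a barrier of 9.1 kcal/mol in free energy (low modes after Grimme, 1 atm) above the reactant at its lowest located minimum at ωB97M-V/def2-TZVP//B3LYP-D3(BJ)/def2-SVP in the gas phase. Changing the standard state once again gives a barrier of 9.1 kcal/mol in free energy (low modes after Grimme, 1 M) above the reactant at its lowest located minimum at ωB97M-V/def2-TZVP//B3LYP-D3(BJ)/def2-SVP in the gas phase.

From where is the count taken? One molecule reacts here, so no pair of partners and no complex enters it. The path begins in a minimum of its own at the reactant end, and counted from there the calculation arrives at a barrier of 8.7 kcal/mol in electronic energy above the minimum at the reactant end of the path at ωB97M-V/def2-TZVP//B3LYP-D3(BJ)/def2-SVP in the gas phase.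

Where does the step lead? It ends at the ring `C[C@H]1C=CN(CC#N)C1`. The closure has a -48.8 kcal/mol reaction energy in electronic energy between the minima at the two ends of the path at ωB97M-V/def2-TZVP//B3LYP-D3(BJ)/def2-SVP in the gas phase. The closure also shows a -40.3 kcal/mol reaction energy in electronic energy between the minima at the two ends of the path at B3LYP-D3(BJ)/def2-SVP in the gas phase.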